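`CO[C-:2]([CH:3]=[CH2:8])[N+:7]#[C:4]C>>CO[C:2]1=[CH:3][CH2:8][C:4](C)=[N:7]1`

`C[C:4]#[N+:7][C-:2](c1ccc(Cl)cc1)[CH:3]=[CH2:8]>>C[C:4]1=[N:7][C:2](c2ccc(Cl)cc2)=[CH:3][CH2:8]1`

As drawn, from left to right, either reaction is a 1,5-electrocyclisation of a C-vinyl nitrile ylide.

The single change between the two structures lies on C2: the methoxy member carries a methoxy group there, bonded through its oxygen, and the 4-chlorophenyl member a 4-chlorophenyl group, bonded through a ring carbon. Everything else is drawn alike. Each reactant is an open chain with formal charges of opposite sign on neighbouring atoms: C2 bears the negative charge and N7 the positive one. N7 is triple-bonded to C4, which carries a methyl group, and C2 also holds a vinyl group, with C3 attached to C2 and C8 as its terminal methylene carbon. In both members the C4-C8 bond forms, joining the methyl-bearing carbon to the methylene end, and no bond breaks. The C2-C3 bond rises to a double bond, and the C3-C8 bond drops to a single bond. The C4-N7 bond is drawn triple in each reactant and double in each product. The varied group sits on neither C4 nor C8: C2 gains no new bond partner, and it stands next to C3 and N7, each of which is bonded to one end of the new bond. Each product is a neutral five-membered ring containing one nitrogen. The ring runs C2, C3, C8, C4, N7 and back to C2.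

All barriers here are electronic energies from one level, B3LYP-D3(BJ)/def2-SVP; two barriers that lie 1.0 kcal/mol or less apart count as too close to call; the two barriers have the same kind of zero: the reactant at its lowest located minimum; the geometries come from the gas phase for both media.

The methoxy member's barrier stands at 10.1 kcal/mol and the 4-chlorophenyl member's at 11.4 kcal/mol in the gas phase; the methoxy member's is the lower by 1.3 kcal/mol.

In a conductor-like polarizable continuum model of toluene, the methoxy member has a barrier of 10.0 kcal/mol and the 4-chlorophenyl member one of 11.2 kcal/mol; the methoxy member's is the lower by 1.2 kcal/mol.

The methoxy member's barrier moves by -0.1 kcal/mol from the gas phase to the conductor-like model of toluene, the 4-chlorophenyl member's by -0.2 kcal/mol; with its sign, as the 4-chlorophenyl member's barrier less the methoxy member's, the gap reads +1.3 kcal/mol and then +1.2 kcal/mol: a move of 0.1 kcal/mol.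

Across 117 counted pairs of 104 reactions in this class, a single barrier moves by a median of 0.2 kcal/mol, the gap of a pair by a median of 0.1 kcal/mol, signs left aside; eight of ten gaps stay within 0.3 kcal/mol; where the gap is called in the gas phase, in 58 pairs, the order holds in the conductor-like model of toluene in 54, turns in none and is too close to call in 4; the count takes in this pair too.

With a further pair of the class in view, what the gap is in the gas phase serves as the estimate in the conductor-like model of toluene, and eight of ten stay within 0.3 kcal/mol of that; against a gap's 0.1 kcal/mol, a barrier's own median move is 0.2 kcal/mol: twice as much or more; these numbers are on the change of medium alone, not on how true the continuum model is.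

This pair's own move of the gap, 0.1 kcal/mol, lies within the 0.3 kcal/mol that covers eight cases of ten; and the order stands: the lower barrier is the methoxy member's in the gas phase and in the conductor-like model of toluene.

How often such an estimate holds was counted on some computed cases of the class; for further cases it may hold less often.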